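Student: Where along the path does the acetyl group of `C[C:5](=O)[C:3]([NH2:9])=[O:1]` let go of one atom and take hold of the other, and how high is the climb?

Tutor: Let us start with what the drawing shows. The reactant has two carbonyl carbons joined directly. C5 is the acetyl carbon: it carries a methyl group and its own carbonyl oxygen. C3 is the amide carbon: it carries the oxygen O1 and the amino nitrogen N9. In the product, `C[C:5](=O)[O+:1]=[C-:3][NH2:9]`, C5 sits on O1. The full change with labels is `C[C:5](=O)[C:3](=[O:1])[NH2:9]>>C[C:5](=O)[O+:1]=[C-:3][NH2:9]`. So C5-O1 forms and C5-C3 breaks. O1 is drawn with a positive formal charge in the product and C3 with a negative one. At the transition state C5, C3 and O1 make a three-membered ring, while N9 stays outside it.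

A forecaster who saw only these structures reasoned as follows. It thought the charge-separated product would lie well above the neutral reactant in energy. From this the forecaster inferred that the transition state should be late. The forecaster reasoned that C5 would have to loosen from C3 in order to swing toward O1, so that C5-C3 should change before C5-O1. It thought that both changes would belong to one continuous motion, so the path should run in one stage. The forecaster argued that the three-centre arrangement and the direction of the lone pairs on O1 would add to the cost, so the barrier was expected to exceed the reaction energy.

Now to the calculation. Two conventions are needed. For the energies, energies are given in electronic energy at B3LYP-D3(BJ)/def2-SVP in the gas phase, unless something else is named, and a barrier is counted from the minimum at the reactant end of the path. For the bonds, the bond orders are of Wiberg's kind, in the IAO basis.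

Walk from the reactant end and watch the two bonds at C5. At a point on the way up, 24% into the stretch of the path in which the bonds change, the electronic energy at B3LYP-D3(BJ)/def2-SVP in the gas phase stands at 50.4 kcal/mol above the minimum at the reactant end of the path; C5-O1 is 1.81 Å long (bond order 0.29), C5-C3 is 1.65 Å long (0.76). Next, look for the top of the path: the transition state lies at 43% of the stretch of the path in which the bonds change. There the calculation finds a barrier in electronic energy above the minimum at the reactant end of the path at B3LYP-D3(BJ)/def2-SVP in the gas phase that comes to 59.5 kcal/mol. On the same geometries, a second functional yields a barrier in electronic energy above the minimum at the reactant end of the path at ωB97M-V/def2-TZVP//B3LYP-D3(BJ)/def2-SVP in the gas phase that comes to 57.2 kcal/mol. As for the height, the blind forecast of 70.0 kcal/mol for the barrier in electronic energy above the minimum at the reactant end of the path at B3LYP-D3(BJ)/def2-SVP in the gas phase came out 10.5 kcal/mol too high. On the place of the saddle point, the blind forecast that the transition state would be late does not hold: judged by how far the bond changes have come, the transition state is central.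

Beyond the top, look again at the same two bonds and at the energy. On the product side, 74% into the stretch of the path in which the bonds change, the electronic energy at B3LYP-D3(BJ)/def2-SVP in the gas phase stands at 50.3 kcal/mol above the minimum at the reactant end of the path; C5-O1 is 1.44 Å long (bond order 0.83), C5-C3 is 2.09 Å long (0.10).

What of the sequence of the two bonds? For the new bond, C5-O1 is half changed at 39% of the stretch of the path in which the bonds change. For the old one, C5-C3 is half changed at 45% of that stretch. The blind forecast that C5-C3 would change before C5-O1 along the path has the numbers leaning against it: they put C5-O1 ahead, though not by enough on every measure for a firm call. That leaves the number of stages: the forecast that the path would run in one stage holds: the path has a single stage.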